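`CC[S+:2]([CH2:9][CH3:5])[CH-:8]C1CCC1`

Bond H5-C8 forms, while H5-C5 breaks and C9-S2 breaks, in the reaction `CC[S+:2]([CH2:9][CH3:5])[CH-:8]C1CCC1>>[CH2:5]=[CH2:9].CC[S:2][CH2:8]C1CCC1`. As drawn, from left to right, this step is an alpha',beta elimination of a free sulfonium ylide over five centres, the ylide carbon taking the beta hydrogen, giving an alkene and a sulfide. The reactant is neutral overall and carries two formal charges: S2 bears the plus charge and C8, bonded to it, bears the minus charge. S2 holds three carbons: C8, an unlabelled ethyl group, and C9, which belongs to a second ethyl group. That second ethyl group is the one that reacts. Its end carbon, C5, bears three hydrogens, one of them H5, and C9 bears two hydrogens. C8 bears one hydrogen and a cyclobutyl group. C5-C9 rises to a double bond, and these two carbons leave as ethene, each bearing two hydrogens. The other product is a neutral sulfide: S2 now holds two carbons and no charge, and C8 is a methylene carbon bearing the former H5, its own hydrogen and the cyclobutyl group. Harmonic frequencies, geometries and energies all come from B3LYP-D3(BJ)/def2-SVP, gas phase; both barriers are heights above the reactant at its lowest located minimum; throughout this class one molecule passes through the saddle point. The energy that vibrations keep at absolute zero, the zero-point energy, differs between starting point and saddle point: that difference is added to the electronic barrier. A barrier of 9.8 kcal/mol with zero-point energy stands beside this step's electronic barrier of 11.9 kcal/mol: the correction is -2.1 kcal/mol. Four in five of 62 counted steps of the class show a correction from -2.4 kcal/mol to -1.9 kcal/mol, median -2.2 kcal/mol; this step's correction lies inside that range. To estimate a further step of this class, take 2.2 kcal/mol off its electronic barrier and expect to be within 0.3 kcal/mol, as for at least four in five counted steps. On this step the rule predicts 9.7 kcal/mol, the calculation finds 9.8 kcal/mol, 0.1 kcal/mol away, inside the margin. This step's electronic barrier is better taken from ωB97M-V/def2-TZVP, which on the same geometries gives 21.5 kcal/mol.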